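Take nothing on trust at the reactant end of the path except the drawing itself: `O=[N+]([O-])c1cccc([C:2]#[N+:8][O-:7])c1.C[C:6]#[C:9]C>>C[c:6]1[c:2](-c2cccc([N+](=O)[O-])c2)[n:8][o:7][c:9]1C`. As drawn, from left to right, this step is a 1,3-dipolar cycloaddition of a nitrile oxide to an alkyne.

What does the drawing really show? In the left partner, C2 carries the benzene ring and is triple-bonded to N8. N8 bears the formal positive charge, and O7, bound to N8, bears the formal negative one. The nitro group stands meta to the ring carbon that holds C2, and the drawing changes nothing at that group. In the right partner, C6 and C9 are joined by a triple bond. The two ends of that triple bond look alike as drawn, each with one methyl group, and the labels alone tell them apart.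

Now read the right-hand side against the left. The drawn product holds a ring of five atoms. Two new bonds are demanded, C2-C6 and O7-C9. C2-N8 and C6-C9 are each drawn triple on the left, and neither is drawn triple on the right. C2, N8 and O7 stay linked in a chain, and C6 stays bound to C9.

Distances, energies and bond orders have to come from the calculation, and each rests on a convention. The level is B3LYP-D3(BJ)/def2-SVP in the gas phase, the energies are given in electronic energy and a barrier is counted from the complex of the two partners, unless something else is named. Throughout, by bond order is meant the Wiberg bond order in the IAO basis.

Now the atoms that must bond. How far apart do C2 and C6 stand, and O7 and C9, and at what energy?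
2% into the stretch of the path in which the bonds change, the electronic energy at B3LYP-D3(BJ)/def2-SVP in the gas phase stands at 16.1 kcal/mol above the complex of the two partners; C2-C6 is 2.54 Å long (bond order 0.07), O7-C9 is 2.54 Å long (0.06).

Where along the stretch does the transition state lie? The transition state comes at 23% of the stretch of the path in which the bonds change. How high does it stand, at each of two levels? The calculation finds a barrier that comes to 20.8 kcal/mol in electronic energy above the complex of the two partners at B3LYP-D3(BJ)/def2-SVP in the gas phase. Beside it stands a barrier that comes to 22.2 kcal/mol in electronic energy above the complex of the two partners at ωB97M-V/def2-TZVP//B3LYP-D3(BJ)/def2-SVP in the gas phase. And how far have the two forming bonds come there? The two forming bonds have made 19% of their change in bond order at the transition state, on average: by that measure (under 40% early, over 60% late) it is early; where it lies on the way, in per cent of the stretch, is another measure. The path runs in one stage.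

A sceptic looks again at the same two atom pairs. Past the saddle point, what lengths and bond orders do C2-C6 and O7-C9 show? 75% into the stretch of the path in which the bonds change, the electronic energy at B3LYP-D3(BJ)/def2-SVP in the gas phase stands at 24.9 kcal/mol below the complex of the two partners; C2-C6 is 1.63 Å long (bond order 0.99), O7-C9 is 1.80 Å long (0.77). The point at 75% of that stretch is not the path's end: its energy stands 47.7 kcal/mol above the minimum at the product end of the path. The whole step carries a -72.6 kcal/mol reaction energy in electronic energy between the minima at the two ends of the path at B3LYP-D3(BJ)/def2-SVP in the gas phase.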